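The step as drawn is `Clc1cc(/C=N/OC(C)C)c[c:9]c1N(C[CH:2]=[CH2:3])C(NC(c1c(cccc1F)F)=O)=O>>C(N1C[CH:2][CH2:3][c:9]2c1c(cc(c2)/C=N/OC(C)C)Cl)(=O)NC(=O)c1c(F)cccc1F`.

What sits around the reacting atoms? C9 is the radical carbon of the benzene ring. One of its neighbours is a ring carbon with a hydrogen, and the other is the ring carbon that bears the nitrogen. Chlorine stands on the ring carbon at the far side of that nitrogen-bearing carbon. The nitrogen also carries a carbonyl group, which leads on to the difluorobenzoyl amide, and the allyl group. In that allyl group, C3 is the terminal methylene end of the double bond, and C2 bears the methylene group bound to nitrogen.

The change drawn is a closure of a six-membered ring by an aryl radical onto an allyl group.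

Which bonds change? As drawn, C3-C9 forms and C3-C2 falls to a single bond. The product has its radical centre on C2.

How long are these two bonds at the transition state? The computed saddle point shows a C3-C9 separation of 2.33 Å at the saddle and C3-C2 at 1.35 Å at the transition state. The two neighbouring pictures of the allyl link show C3-C2 of length 1.32 Å at the reactant end and C3-C2 at 1.49 Å in the path's last minimum. The new ring bond in the product picture shows C3-C9 at 1.51 Å at the end of the path.

What is the barrier, and where does the step finish? For the energies, barriers start from the reactant-side minimum, in gas-phase free energy (1 atm, 298 K, low modes after Grimme). The origin of both energies and geometries is a neural network potential named OrbMol v2. The calculation puts this ring closure at a barrier of 4.3 kcal/mol. For the whole step there is a reaction energy that comes to -37.6 kcal/mol between the path's two minima. One starting conformer underlies the barrier. The potential approximates ωB97M-V in def2-TZVPD.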